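Which bonds have to be made here, and which ones change? I write the step down: `O=[C:4]=[C:6](Cl)Cl.CN(C)C(=O)[C:8]#[CH:1]>>CN(C)C(=O)[C:8]1=[CH:1][C:4](=O)[C:6]1(Cl)Cl`. Two bonds form: C6-C8 and C4-C1. C6 is the carbon with the two chlorines. C4 is the carbon with the oxygen. C8 carries the dimethylamide group, and C1 carries the hydrogen. C6-C4 drops to a single bond. C1-C8 drops to a double bond. The product `CN(C)C(=O)C1=CC(=O)C1(Cl)Cl` holds a four-membered ring. As drawn, from left to right, this step is a [2+2] cycloaddition of a ketene with an alkyne to a cyclobutenone.

I have one set of structures to work with. The saddle point and the minima on both sides were optimised at B3LYP-D3(BJ)/def2-SVP, and every other level I take is a single point on those geometries. How high is the barrier to this ring? How far does that number differ from one level to the next? What is the reaction energy at each level?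

Unless something else is named, barriers are counted from the separated molecules and given in electronic energy, in the gas phase, at B3LYP-D3(BJ)/def2-SVP. I start at the geometry's own level. There the calculation gives a 9.6 kcal/mol barrier at B3LYP-D3(BJ)/def2-SVP in the gas phase, in electronic energy, above the separated molecules. Next I change the basis set alone. That single point comes to a 12.6 kcal/mol barrier at B3LYP-D3(BJ)/def2-TZVP//B3LYP-D3(BJ)/def2-SVP in the gas phase, in electronic energy, above the separated molecules. Then comes another level on the same structures. Here I find a 13.2 kcal/mol barrier at M06-2X/6-31G(d)//B3LYP-D3(BJ)/def2-SVP in the gas phase, in electronic energy, above the separated molecules. One level remains. For it I have a 7.8 kcal/mol barrier at PBE0-D3(BJ)/def2-SVP//B3LYP-D3(BJ)/def2-SVP in the gas phase, in electronic energy, above the separated molecules.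

Now the reaction energies, in the same order of levels. I begin with a -56.8 kcal/mol reaction energy at B3LYP-D3(BJ)/def2-SVP in the gas phase, in electronic energy, between the separate, relaxed molecules of the two sides. The basis-set single point brings a -49.4 kcal/mol reaction energy at B3LYP-D3(BJ)/def2-TZVP//B3LYP-D3(BJ)/def2-SVP in the gas phase, in electronic energy, between the separate, relaxed molecules of the two sides. The next level brings a -57.2 kcal/mol reaction energy at M06-2X/6-31G(d)//B3LYP-D3(BJ)/def2-SVP in the gas phase, in electronic energy, between the separate, relaxed molecules of the two sides. The remaining level ends at a -65.6 kcal/mol reaction energy at PBE0-D3(BJ)/def2-SVP//B3LYP-D3(BJ)/def2-SVP in the gas phase, in electronic energy, between the separate, relaxed molecules of the two sides.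

Back to the barrier. How large is each difference from the geometry's own level? I keep the same order. Set against B3LYP-D3(BJ)/def2-SVP, B3LYP-D3(BJ)/def2-TZVP//B3LYP-D3(BJ)/def2-SVP raises the barrier, counted from the separated molecules, by 3.0 kcal/mol; both barriers are in electronic energy in the gas phase. I move to the next one. Set against B3LYP-D3(BJ)/def2-SVP, M06-2X/6-31G(d)//B3LYP-D3(BJ)/def2-SVP raises the barrier, counted from the separated molecules, by 3.6 kcal/mol; both barriers are in electronic energy in the gas phase. One difference is still open. Set against B3LYP-D3(BJ)/def2-SVP, PBE0-D3(BJ)/def2-SVP//B3LYP-D3(BJ)/def2-SVP lowers the barrier, counted from the separated molecules, by 1.8 kcal/mol; both barriers are in electronic energy in the gas phase.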